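For the step `FC(F)[CH2:8][OH:5].C[CH:7]=[O:4]>>FC(F)[CH:8]=[O:5].C[CH2:7][OH:4]`, which bonds have to be made and broken, and what barrier does it have? As drawn, from left to right, this step is an uncatalysed transfer of two hydrogens from an alcohol to a carbonyl group. The bonds to be made are H8-C7 and H5-O4; the bonds to be broken are H8-C8 and O5-H5. The alcohol is `FC(F)[CH2:8][OH:5]`, a difluoroethanol. Its carbinol carbon C8 bears the hydroxyl oxygen O5, the hydrogen H8, a second hydrogen that takes no part, and a difluoromethyl group, while O5 bears H5. The carbonyl compound is acetaldehyde, `C[CH:7]=[O:4]`, in which C7 bears a methyl group, one hydrogen and the doubly bonded oxygen O4. Both fluorines stand on the carbon next to C8, and the methyl carbon next to C7 carries only hydrogens; neither of these two carbons makes or breaks a bond in this step. All the species as drawn are neutral and open-chain. The two hydrogens on the move differ in where they start and where they end: H8 passes from carbon to carbon, from C8 to C7, and H5 passes from oxygen to oxygen, from O5 to O4. The single bond C8-O5 rises to a double bond, and the double bond C7-O4 drops to a single bond. What is new on the right is an aldehyde group at C8 in `[O:5]=[CH:8]C(F)F` and a hydroxyl group at C7 in `C[CH2:7][OH:4]`, where C7 now bears the former H8 and O4 now bears the former H5. On geometries from B3LYP-D3(BJ)/def2-SVP throughout: electronic energies in the gas phase, with barriers from the separated molecules. This step's barrier reads 23.6 kcal/mol at B3LYP-D3(BJ)/def2-SVP and 32.9 kcal/mol at ωB97M-V/def2-TZVP, a move by +9.3 kcal/mol. Over 38 steps of the class, computed alike, that change has a median of +9.0 kcal/mol; its middle eight tenths run from +8.6 kcal/mol to +10.0 kcal/mol: this step lies inside that span. The barrier at B3LYP-D3(BJ)/def2-SVP with the class's median added came within 1.0 kcal/mol of the barrier at ωB97M-V/def2-TZVP in eight of ten or more of these steps: allow for as much on a next step of the class. Tried on this step: 32.6 kcal/mol expected, 32.9 kcal/mol found at ωB97M-V/def2-TZVP: off by 0.3 kcal/mol, inside the allowance.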